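`c1ccc(-c2cn[c:4]([N:8]=[N+:2]=[N-:1])[n:3]c2)cc1>>c1ccc(-c2cn[c:4]3[n:8][n:2][n:1][n:3]3c2)cc1`

`FC(F)(F)Oc1cn[c:4]([N:8]=[N+:2]=[N-:1])[n:3]c1>>FC(F)(F)Oc1cn[c:4]2[n:8][n:2][n:1][n:3]2c1`

The two reactions drawn here belong to one class: read from left to right, each is an azide-tetrazole ring closure.

What stays the same in both is the working end of the molecule: a pyrimidine ring, six atoms with two ring nitrogens, and an azide chain on the carbon between those two nitrogens. The labels run the same way in the phenyl member and the trifluoromethoxy member. C4 is that ring carbon, N3 is one of its two ring nitrogen neighbours, and the chain runs from C4 through N8 and N2 to the end nitrogen N1. In both reactions the end of the chain joins the ring: N3-N1 forms, and no bond breaks. C4-N8 and N2-N1 stay in place as bonds of the new ring.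

The one group that is changed sits on the ring carbon opposite C4. In the phenyl member it is a benzene ring, joined through a carbon-carbon bond. In the trifluoromethoxy member it is an oxygen on that ring carbon, carrying a carbon with three fluorines. The ring carbon bearing the group has a ring carbon on each side and is bonded to none of the reacting atoms. Each product has two fused rings: a new five-membered ring of C4, N8, N2, N1 and N3, four nitrogens and one carbon, sharing C4 and N3 with the six-membered ring, which keeps its phenyl or trifluoromethoxy group.

Both members' barriers are counted from the reactant at its lowest located minimum; both kinds of energy rest on the geometries computed at B3LYP-D3(BJ)/def2-SVP, and the harmonic frequencies are computed there too; which barrier is the lower is said only for gaps over 1.0 kcal/mol; the numbers compared are barriers at B3LYP-D3(BJ)/def2-SVP in the gas phase; for the free energies every molecule counts as an ideal gas at 1 atm and 298.15 K.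

For the phenyl member the barrier in electronic energy is 24.8 kcal/mol, for the trifluoromethoxy member it is 25.9 kcal/mol, a gap of 1.1 kcal/mol with the phenyl member as the lower.

In free energy the barrier is 25.1 kcal/mol for the phenyl member and 26.3 kcal/mol for the trifluoromethoxy member: the phenyl member has the lower barrier, by 1.2 kcal/mol.

With the change of the kind of energy the phenyl member's barrier moves by +0.3 kcal/mol and the trifluoromethoxy member's by +0.4 kcal/mol; with its sign, as the trifluoromethoxy member's barrier less the phenyl member's, the gap reads +1.1 kcal/mol and then +1.2 kcal/mol: a move of 0.1 kcal/mol.

Taking the counted pairs of the class together, 424 pairs of 368 reactions, a gap moves by 0.1 kcal/mol in the median where a barrier moves by 0.3 kcal/mol (sizes alone), and by 0.3 kcal/mol or less in eight pairs of ten; where the gap is called in electronic energy, in 82 pairs, the order holds in free energy in 79, turns in none and is too close to call in 3; this pair is one of those counted.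

For a further pair of this class, the estimate of the gap in free energy is the gap in electronic energy, to within 0.3 kcal/mol in eight cases of ten; a barrier by itself moves by 0.3 kcal/mol in the median, at least twice as far as a gap (0.1 kcal/mol); the 0.3 kcal/mol comes from the spread of the gaps' moves and says nothing of the error of the harmonic treatment.

Worked on this pair: a move of 0.1 kcal/mol, within the allowance of 0.3 kcal/mol; the pair's order holds: the phenyl member has the lower barrier in electronic energy and in free energy.

How often such an estimate holds was counted on some computed cases of the class; for further cases it may hold less often.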